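`C=C(N)[N+:2](N)([O-:4])[CH2:6]C`

Question: which barrier belongs to the step in which C6-O4 forms and C6-N2 breaks, `C=C(N)[N+:2](N)([O-:4])[CH2:6]C>>C=C(N)[N:2](N)[O:4][CH2:6]C`, at two levels of calculation, and what is to be allowed for on a next step of the same class?

The steps of one class all share one pattern of changing bonds between the same elements; in this step a carbon-oxygen bond forms and a carbon-nitrogen bond breaks; the members are steps that start from one molecule, taken from a public data set and computed anew. Membership goes by the changing bonds and by which of them share an atom, not by what else the molecule bears; the largest member has 10 non-hydrogen atoms.

The reactant is an open-chain molecule, neutral overall, built around the four-bonded nitrogen N2. This atom carries a formal positive charge and has four substituents. The first is O4, which has a single bond to N2, a formal negative charge and no other partner. The second is an amino group. The third is an ethyl group, attached through its methylene carbon C6, which bears two hydrogens and a methyl group. The fourth is a vinyl carbon that bears a second amino group and a terminal methylene joined by a double bond. The reacting atoms make a chain, C6 to N2 to O4, with N2 in the middle.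

In the product, C6-O4 is the new bond and C6-N2 is lost. O4 now bears N2 and C6, and the ethyl group stands on oxygen as an ethoxy group. N2 is now a neutral three-bonded nitrogen, and both formal charges are gone.

Both barriers are electronic energies in the gas phase, counted from the minimum at the reactant end of the path, on geometries from B3LYP-D3(BJ)/def2-SVP. Between B3LYP/def2-SVP and B3LYP-D3(BJ)/def2-SVP this step's barrier moves by +0.8 kcal/mol: from 56.2 kcal/mol to 57.0 kcal/mol. Over 145 steps of the class, computed alike, that change has a median of +0.8 kcal/mol; its middle eight tenths run from +0.2 kcal/mol to +1.2 kcal/mol: this step lies inside that span. For a next step of this class computed alike: add the class's median to the barrier at B3LYP/def2-SVP and allow for 0.6 kcal/mol: in eight of ten or more of these steps the sum lay that near the barrier at B3LYP-D3(BJ)/def2-SVP. If nothing is added, this step's barrier at B3LYP/def2-SVP is 0.8 kcal/mol off the one at B3LYP-D3(BJ)/def2-SVP; adding the median gives 57.0 kcal/mol and leaves 0.0 kcal/mol: within the allowance. The 145 steps counted include this step.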